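A sceptic starts with the bonds, and these can be read straight from `CC[N+:8](=[CH2:9])[O-:6].CC[C:2](C)=[CH2:1]>>CC[N:8]1[CH2:9][CH2:1][C@@:2](C)(CC)[O:6]1`: two have to be made, C9-C1 and O6-C2. C9 is the methylene end of the dipole and C1 the methylene end of the alkene. O6 is the oxygen on N8, and C2 is the alkene carbon that bears the methyl and ethyl groups. No bond is drawn as lost altogether. C9-N8 drops to a single bond, and C1-C2 drops to a single bond. The formal charges on N8 and O6 are gone in the drawn product, where the new bonds close a ring through O6, N8, C9, C1 and C2. The step drawn here, read from left to right, is a 1,3-dipolar cycloaddition of a nitrone to an alkene.

What has to be known before any number can be trusted? First, which structures it belongs to. The saddle point and the minima on both sides were optimised at B3LYP-D3(BJ)/def2-SVP, and every other level enters as a single point on those geometries. At the saddle point the reacting atoms form a ring of five atoms, and the shape is exo. Two questions stay open. How high is the barrier at each level? And how large is the gap between each single point and the level of the geometry, for this one saddle point?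

Unless the sentence names something else, read every energy as electronic energy at B3LYP-D3(BJ)/def2-SVP in the gas phase and every barrier as measured from the separated molecules. For the step drawn here, the calculation finds an 8.2 kcal/mol barrier in electronic energy above the separated molecules at B3LYP-D3(BJ)/def2-SVP in the gas phase. The first single point brings a 7.4 kcal/mol barrier in electronic energy above the separated molecules at PBE0-D3(BJ)/def2-SVP//B3LYP-D3(BJ)/def2-SVP in the gas phase. The second single point returns a 10.6 kcal/mol barrier in electronic energy above the separated molecules at ωB97X-D/def2-SVP//B3LYP-D3(BJ)/def2-SVP in the gas phase.

A barrier alone leaves the far side of the step unknown, so what separates the product from the two reactants? The optimised minima carry a -32.1 kcal/mol reaction energy in electronic energy between the separate, relaxed molecules of the two sides at B3LYP-D3(BJ)/def2-SVP in the gas phase. From the first single point comes a -39.1 kcal/mol reaction energy in electronic energy between the separate, relaxed molecules of the two sides at PBE0-D3(BJ)/def2-SVP//B3LYP-D3(BJ)/def2-SVP in the gas phase. From the second comes a -39.1 kcal/mol reaction energy in electronic energy between the separate, relaxed molecules of the two sides at ωB97X-D/def2-SVP//B3LYP-D3(BJ)/def2-SVP in the gas phase.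

Now the barriers once again, this time each set against the level of the geometry: how large is each shift, and in which direction? Going from B3LYP-D3(BJ)/def2-SVP to PBE0-D3(BJ)/def2-SVP//B3LYP-D3(BJ)/def2-SVP, in electronic energy in the gas phase, moves the barrier, counted from the separated molecules, by 0.8 kcal/mol: the two values count as about the same. For the second single point, going from B3LYP-D3(BJ)/def2-SVP to ωB97X-D/def2-SVP//B3LYP-D3(BJ)/def2-SVP, in electronic energy in the gas phase, raises the barrier, counted from the separated molecules, by 2.4 kcal/mol.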